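Which bonds have to be made and broken in `C[C:8](=[O:1])[C:4](C(F)F)=[C:7]=[O:3].CO[C:2]#[CH:6]>>CO[c:2]1[o:1][c:8](C)[c:4](C(F)F)[c:7](=[O:3])[cH:6]1`, and what stands at the reacting atoms? The step drawn here, read from left to right, is a [4+2] cycloaddition of an alpha-oxoketene with an alkyne to a 4H-pyran-4-one.

Two bonds have to be made, O1-C2 and C7-C6, and the drawing has no bond broken outright. As drawn, O1-C8 drops to a single bond, C4-C7 drops to a single bond, C8-C4 rises to a double bond, and C2-C6 goes from a triple to a double bond. In the alpha-oxoketene, C7 is the ketene carbon, doubly bonded to C4 and to O3, while C8 is a ketone carbon that holds O1 and a methyl group. C4 joins these two carbons and also bears the difluoromethyl group. In the alkyne, C2 bears a methoxy group and C6 a hydrogen. The product ring has six atoms, five carbons and one oxygen. In the product, O1 is the ring oxygen between C2 and C8, and C7 is the ring carbonyl carbon, bearing O3 and standing between C4 and C6.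

The geometries come from B3LYP-D3(BJ)/def2-SVP and stay the same at both levels; a reaction energy is the difference between the separate, relaxed molecules of the two sides; the energies are electronic, in the gas phase. For this step the calculation gives a reaction energy of -78.8 kcal/mol at B3LYP-D3(BJ)/def2-SVP and of -74.2 kcal/mol at ωB97M-V/def2-TZVP; that is a shift of +4.6 kcal/mol. For this class (277 counted steps), the median shift is +6.0 kcal/mol and eight of ten fall between +4.5 kcal/mol and +7.2 kcal/mol; this step is among those counted and lies inside that span. For a further step of this class, the estimate of the reaction energy at ωB97M-V/def2-TZVP is the value at B3LYP-D3(BJ)/def2-SVP plus 6.0 kcal/mol, give or take 1.5 kcal/mol (how far the span above reaches from its median); such a margin covers the move from one level to the other and says nothing of the error left at the second. Applied to this step, the rule turns -78.8 kcal/mol into -72.8 kcal/mol (plus 6.0 kcal/mol); the calculation at ωB97M-V/def2-TZVP has -74.2 kcal/mol; 1.4 kcal/mol apart, inside the margin.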